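How high is the barrier when `Fc1c(F)c(F)c([C:7]2=[CH:6][CH2:3][CH:8]=[CH:5][CH2:9]2)c(F)c1F` gives up dihydrogen, and what does its transition state look like?

On seeing the two structures, the forecaster thought of a single concerted loss of dihydrogen from the ring, with no intermediate on the way. Let us read the drawing before following that thought any further. The ring has six carbons. Of these, C3 carries H3 and C9 carries H9, and the two carbons stand opposite each other. The ring with five fluorines hangs on C7, one of the olefinic carbons. The bond H3-H9 forms, H3-C3 and C9-H9 break, and the product `Fc1c(F)c(F)c(-c2ccccc2)c(F)c1F` has two joined benzene rings.

The forecaster reasoned that the fluorinated ring would have no direct hold on the departing hydrogens. The transition state should be essentially neutral, so the barrier should stay close to that of the unsubstituted parent. It reasoned that the two hydrogens would bond poorly until they came close, and that this would set the height of the barrier. The forecaster guessed a figure from what such ring dienes would usually need. It expected C9-H9 to be clearly stretched past a normal length. It expected H3-H9 to be a bond already but still stretched beyond free dihydrogen. Bond breaking and bond making should have come about equally far, so the forecaster judged the transition state to be central.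

Now let us turn to the calculation. The optimised saddle point has a single imaginary frequency of 1430i cm-1, and the path has a single stage. Within that mode, H3-H9 makes up 47% of the stretching of the three forming and breaking bonds in the imaginary mode, H3-C3 makes up 26% of the stretching of the three forming and breaking bonds in the imaginary mode and C9-H9 makes up 27% of the stretching of the three forming and breaking bonds in the imaginary mode.

Take the new bond. It comes to an H3-H9 distance of 0.76 Å at the product end of the path, against an H3-H9 distance of 1.03 Å at the transition state. The forecast of 1.05 Å for H3-H9 came out 0.02 Å too long, which counts as a hit.

The bond on C9 runs from a C9-H9 distance of 1.11 Å at the reactant end of the path to a C9-H9 distance of 1.50 Å at the transition state. The forecast of 1.48 Å for C9-H9 came out 0.02 Å too short, which counts as a hit.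

Across the ring, the bond on C3 runs from an H3-C3 distance of 1.11 Å at the reactant end of the path to an H3-C3 distance of 1.51 Å at the transition state. H3-C3 at the transition state, 1.51 Å, and C9-H9, 1.50 Å, are about the same.

Next we ask how far each bond has come. Here charges are IAO charges and bond orders are Wiberg bond orders in the IAO basis, at B3LYP-D3(BJ)/def2-SVP. The three bonds that form or break carry a bond order of 0.43 for H3-H9 at the transition state, a bond order of 0.45 for H3-C3 and a bond order of 0.46 for C9-H9. The ring bonds on C3 have a bond order of 1.20 for C3-C6 and a bond order of 1.19 for C3-C8. The two drawn double bonds stand at a bond order of 1.63 for C6-C7 and a bond order of 1.70 for C5-C8. H3-C3 and C9-H9 are about equally far along at the transition state, and along the path H3-C3 and C9-H9 change together. The three forming and breaking bonds have made 48% of their change in bond order on average at the transition state. The blind forecast that the transition state would be central holds: the saddle point is central.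

That leaves the energies. What follows is electronic energy at ωB97M-V/def2-TZVP on geometries from B3LYP-D3(BJ)/def2-SVP in the gas phase wherever nothing else is named, with each barrier counted from the reactant at its lowest located minimum. Between the two sides the calculation has a reaction energy of 1.4 kcal/mol in electronic energy between the separate, relaxed molecules of the two sides at ωB97M-V/def2-TZVP//B3LYP-D3(BJ)/def2-SVP in the gas phase.

The surrounding medium comes next. Going from the gas phase to the SMD (solvation model based on density) continuum model of toluene at B3LYP-D3(BJ)/def2-SVP, in electronic energy, moves the barrier, counted from the reactant at its lowest located minimum, by 0.1 kcal/mol, which counts as about the same. Going from the gas phase to the SMD (solvation model based on density) continuum model of acetonitrile at B3LYP-D3(BJ)/def2-SVP, in electronic energy, moves the barrier, counted from the reactant at its lowest located minimum, by 0.0 kcal/mol, which counts as about the same.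

Now for the climb itself: with the saddle point and the minima on both sides kept as optimised at B3LYP-D3(BJ)/def2-SVP, the barrier in electronic energy above the reactant at its lowest located minimum in the gas phase comes to 45.9 kcal/mol at B3LYP-D3(BJ)/def2-SVP, 50.2 kcal/mol at M06-2X/def2-TZVP, 46.1 kcal/mol at PBE0-D3(BJ)/def2-SVP, 51.3 kcal/mol at ωB97X-D/def2-SVP and 49.7 kcal/mol at ωB97M-V/def2-TZVP. The blind forecast of 43.0 kcal/mol for the barrier in electronic energy above the reactant at its lowest located minimum at ωB97M-V/def2-TZVP//B3LYP-D3(BJ)/def2-SVP in the gas phase came out 6.7 kcal/mol too low.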